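`FC(F)(F)O/[C:6](=[CH:1]/[CH:2]=[CH2:9])[CH:3]=[CH2:8]`

Read from the structures as drawn, the one substituent on the open chain is a trifluoromethoxy group, bound through its oxygen to C6, and the five other chain carbons carry hydrogen alone: `FC(F)(F)O/[C:6](=[CH:1]/[CH:2]=[CH2:9])[CH:3]=[CH2:8]>>FC(F)(F)O[C:6]1=[CH:3][CH2:8][CH2:9][CH:2]=[CH:1]1`. The step drawn here, read from left to right, is a 6 pi electrocyclic ring closure.

The reactant is a hexatriene whose six chain carbons run C9, C2, C1, C6, C3, C8, with double bonds between C9 and C2, between C1 and C6, and between C3 and C8. C6 is an inner carbon of this chain: it holds the central double bond to C1, a single bond to C3, and the oxygen of the trifluoromethoxy group. The three fluorines sit on the carbon attached to that oxygen. Across the central double bond, the drawn configuration places C2 and C3 on the same side, with the oxygen opposite C2 and the hydrogen of C1 opposite C3. The chain ends, C9 and C8, are each a methylene end with two hydrogens, while C1, C2 and C3 bear one hydrogen each.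

Between the two structures, one bond forms and no bond breaks. C9-C8 forms, joining the two chain ends. C9-C2, C1-C6 and C3-C8 each drop to a single bond, and C2-C1 and C6-C3 each rise to a double bond. The product `FC(F)(F)O[C:6]1=[CH:3][CH2:8][CH2:9][CH:2]=[CH:1]1` is a cyclohexadiene, a ring of six carbons closed by the new bond, with C8 and C9 as neighbouring methylene carbons and the trifluoromethoxy group on C6, now doubly bonded to C3.

The geometries come from B3LYP-D3(BJ)/def2-SVP; the barriers, electronic energies in the gas phase, count from the reactant at its lowest located minimum. From B3LYP-D3(BJ)/def2-SVP to ωB97M-V/def2-TZVP this step's barrier goes from 26.9 kcal/mol to 28.9 kcal/mol: by +2.0 kcal/mol. Among the 171 steps of its class computed alike the median move is +1.8 kcal/mol; between +1.0 kcal/mol and +3.1 kcal/mol lie eight of ten: this step lies inside that span. In eight of ten or more of these steps the class's median, added to the barrier at B3LYP-D3(BJ)/def2-SVP, gave the barrier at ωB97M-V/def2-TZVP to within 1.3 kcal/mol: on a next step of the class computed alike allow for that much. This step's own sum, 28.7 kcal/mol, misses its barrier at ωB97M-V/def2-TZVP by 0.2 kcal/mol: within the allowance.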